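The question is how high the barrier of this step is, and which numbers can carry that name. The reaction as drawn is `c1c(ccc(-c2n[nH]cc2[CH:8]=[O:5])c1)F.C1CC[C@H]([N:4]1/[CH:1]=[CH:6]\C)[C:9]([OH:7])=O>>c1(c[nH]nc1-c1ccc(F)cc1)[C@H:8]([C@H:6](/[CH:1]=[N+:4]1/[C@H]([C:9]([O-:7])=O)CCC1)C)[OH:5]`. In the substrate, C8 is the aldehyde carbon, doubly bonded to O5 and attached to a ring with two adjacent nitrogens; the neighbouring ring carbon carries the fluorophenyl group. In the propanal proline enamine, N4 is the ring nitrogen and bears C1, C1 is doubly bonded to C6, and C6 carries a methyl group. C9 is the carboxyl carbon on the ring carbon beside N4, and H7 is the acid hydrogen on O7. Comparing the two sides of the arrow, C8-C6 forms, O5-H7 forms and H7-O7 breaks. C1-C6 becomes a single bond, N4-C1 becomes a double bond and O5-C8 falls to a single bond. In the product, O5 is a hydroxyl oxygen, N4 carries a formal positive charge and O7 a formal negative charge. The step is an addition of a proline enamine to an aldehyde. How high is the saddle point between these two sides? Does its height depend on the kind of energy, and on the zero of the count?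

For the numbers, barriers start from the separate molecules, as gas-phase electronic energy, save where noted. Both energies and geometries were produced by OrbMol v2, a neural network potential. The calculation gives this step a barrier that comes to 3.7 kcal/mol in electronic energy above the isolated molecules. The path started from one starting conformer.

What changes with the kind of energy? The treatment of low modes after Grimme gives each vibration an entropy between that of a harmonic oscillator and that of a free rotor, closer to the rotor the softer the vibration, while zero-point energy and enthalpy stay harmonic. On the scale of free energy (Grimme's treatment of low modes, 298 K, 1 atm), the barrier counted from the separated molecules stands 15.4 kcal/mol higher than in electronic energy. In free energy this step has a barrier that comes to 19.1 kcal/mol in free energy above the isolated molecules.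

From where is the barrier counted? Two partners offer a second zero, and there the step has a barrier that comes to 15.3 kcal/mol in electronic energy above the complex of both partners. From the two partners' complex the electronic barrier is 11.6 kcal/mol higher than from the isolated molecules. In free energy the same zero gives a barrier that comes to 15.6 kcal/mol in free energy above the two partners' complex.

Where does the step lead? This step has a reaction energy that comes to 1.7 kcal/mol in electronic energy from start to end of the path (counted from the reactants' complex, not from the separate molecules). The potential was trained to match ωB97M-V in def2-TZVPD. To agree with DFT on steps of this kind, the energy of the saddle point was lowered by three tenths of a kcal/mol. The electronic energies contain no zero-point energy, and a hydrogen moves in this step.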